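`C[C:1](=[O:4])[N:2](C(F)F)[Si:8](C)(C)C`

On the left of the arrow, C1 carries a methyl group and a double bond to O4, and it is joined to N2. N2 carries two further groups: a difluoromethyl group and a trimethylsilyl group, whose silicon is Si8. O4 has one neighbour, C1, and N2 has three. Written out with its labels, the step is `C[C:1](=[O:4])[N:2](C(F)F)[Si:8](C)(C)C>>C/[C:1]([O:4][Si:8](C)(C)C)=[N:2]\C(F)F`. As drawn, from left to right, this step is a 1,3-shift of a silyl group from nitrogen to oxygen.

On the right of the arrow Si8 sits on O4, and N2 is left with two neighbours, C1 and the carbon of the difluoromethyl group. The methyl group on C1 stays where it was, and so do the three methyl groups on Si8. Reading the two sides against each other gives four bonds to watch. Si8-O4 forms. Si8-N2 breaks. N2-C1 rises to a double bond. C1-O4 drops to a single bond. The silicon moves between two atoms that are both joined to C1, and C1 itself keeps the same three neighbours on both sides of the arrow.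

From the drawing alone, one would expect the silicon to reach over to O4 while it still holds on to N2. The forecaster pictured Si8 bridging N2 and O4 at once. It reasoned that silicon tolerates hypervalent geometry readily, so the two bond changes should be strongly coupled. The forecaster expected both changes to run together along the path. That should give one stage, with a single transition state holding both partial bonds. The forecaster judged oxygen to be the partner silicon favours, so the two ends should lie close in energy and the transition state should sit roughly midway along the path. The forecaster assumed that silicon would stabilise the bridging geometry, and it guessed a barrier height from that.

What does the calculation make of all this? What follows is electronic energy at B3LYP-D3(BJ)/def2-SVP in the gas phase wherever nothing else is named, with each barrier counted from the minimum at the reactant end of the path. The bond orders are of Wiberg's kind, in the IAO basis.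

The place to look is the top of the climb, and there the two distances from Si8 to N2 and to O4. Where along the path does that top lie? The transition state comes at 45% of the stretch of the path in which the bonds change. The two silicon bonds at that spot are the thing to read off. 45% into the stretch of the path in which the bonds change, the electronic energy at B3LYP-D3(BJ)/def2-SVP in the gas phase stands at 18.3 kcal/mol above the minimum at the reactant end of the path; Si8-O4 is 1.99 Å long (bond order 0.41), Si8-N2 is 2.10 Å long (0.41).

How high is that top, measured from the start of the path? The climb amounts to an 18.3 kcal/mol barrier in electronic energy above the minimum at the reactant end of the path at B3LYP-D3(BJ)/def2-SVP in the gas phase. Beside it stands a 16.1 kcal/mol barrier in electronic energy above the minimum at the reactant end of the path at ωB97M-V/def2-TZVP//B3LYP-D3(BJ)/def2-SVP in the gas phase. On the height of the barrier: the blind forecast of 24.0 kcal/mol for the barrier in electronic energy above the minimum at the reactant end of the path at B3LYP-D3(BJ)/def2-SVP in the gas phase lies 5.7 kcal/mol over the calculated value. As for the place of the saddle point, the blind forecast that the transition state would be central holds: judged by how far the bond changes have come, the transition state is central.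

Do the two silicon bonds change together or one after the other? Each bond can be timed by the spot where it has gone through the middle of its change. Si8-O4 reaches half of its change at 40% of the stretch of the path in which the bonds change, and Si8-N2 reaches half of its change at 48% of that stretch. The blind forecast that the two bonds would change together along the path meets numbers that point both ways: the equal bond orders at the transition state fit it, while the halfway points put Si8-O4 slightly ahead, though the lead is not wide enough on every measure for a firm call. The forecast that the path would run in one stage holds: the path runs in one stage.

Further along the path, the same two silicon bonds are the ones to read. 76% into the stretch of the path in which the bonds change, the electronic energy at B3LYP-D3(BJ)/def2-SVP in the gas phase stands at 13.0 kcal/mol above the minimum at the reactant end of the path; Si8-O4 is 1.82 Å long (bond order 0.60), Si8-N2 is 2.42 Å long (0.16). The point at 76% of that stretch is not the path's end: its energy stands 9.5 kcal/mol above the minimum at the product end of the path. The calculation gives a 3.5 kcal/mol reaction energy in electronic energy between the minima at the two ends of the path at B3LYP-D3(BJ)/def2-SVP in the gas phase.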